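The bonds to be made and broken are read from the step as drawn, `C[N-:2][N+:4]#[C:3]c1ccc([N+](=O)[O-])cc1.C[C:1]#[CH:8]>>C[n:2]1[n:4][c:3](-c2ccc([N+](=O)[O-])cc2)[cH:8][c:1]1C`. As drawn, from left to right, this step is a 1,3-dipolar cycloaddition of a nitrile imine to an alkyne.

C3-C8 and N2-C1 are the two new bonds, and each joins one end of the nitrile imine to one end of the alkyne. No bond is gone outright on the product side. C3-N4, drawn triple in the nitrile imine, drops to a double bond in the product. C8-C1, drawn triple in the alkyne, drops to a double bond as well.

The nitrile imine is a chain of three reacting atoms, C3, N4 and N2. N2 carries the formal negative charge and a methyl group. N4 carries the formal positive charge and no substituent. C3 carries a phenyl ring with a nitro group para to the point of attachment. The alkyne is propyne: C1 carries a methyl group and C8 carries a hydrogen, which marks C8 as the terminal carbon.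

The product is a neutral pyrazole, a five-membered ring of two adjacent nitrogen atoms and three carbon atoms. The formal charges of N2 and N4 are absent from it. Its ring atoms stand in the order N2, N4, C3, C8, C1. The drawing pairs the methyl-bearing N2 with the methyl-bearing C1, and the aryl-bearing C3 with the hydrogen-bearing C8.

One set of geometries, optimised at B3LYP-D3(BJ)/def2-SVP, serves both levels; by reaction energy is meant the difference between the separate, relaxed molecules of the two sides; the comparison is of electronic energies in the gas phase. This step's reaction energy is -113.4 kcal/mol at B3LYP-D3(BJ)/def2-SVP and -105.3 kcal/mol at B3LYP-D3(BJ)/def2-TZVP: the reaction energy shifts by +8.1 kcal/mol. Within the class, over 384 counted steps, the same change of level shifts the reaction energy by +8.7 kcal/mol in the median, by +7.9 kcal/mol to +10.2 kcal/mol in eight of ten; among those counted, this step lies inside that span. For a further step in this class, the reaction energy at B3LYP-D3(BJ)/def2-TZVP is estimated as the one at B3LYP-D3(BJ)/def2-SVP plus 8.7 kcal/mol, give or take 1.5 kcal/mol, that span's farthest reach from its median; what the margin covers is the shift's spread among the counted steps, not the error of either level. Applied to this step, the rule turns -113.4 kcal/mol into -104.7 kcal/mol (plus 8.7 kcal/mol); at B3LYP-D3(BJ)/def2-TZVP the calculation gives -105.3 kcal/mol; the difference, 0.6 kcal/mol, is inside the margin.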